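`C1C[N+:4]([O-:1])=[CH:8]C1.COC(=O)C[C:5]#[C:3]C`

The nitrone `C1C[N+:4]([O-:1])=[CH:8]C1` is common to all four members: O1 sits on N4 and bears the negative formal charge, N4 bears the positive formal charge and a double bond to C8, and C8 carries one hydrogen and a ring methylene. Its partner is an alkyne in which C3 bears a methyl group and C5 bears the group that varies. For the (methoxycarbonyl)methyl member the change is drawn as `C1C[N+:4]([O-:1])=[CH:8]C1.COC(=O)C[C:5]#[C:3]C>>COC(=O)C[C:5]1=[C:3](C)[C@@H:8]2CCC[N:4]2[O:1]1`. Two bonds form in every member, C8-C3 and O1-C5, and the reacting atoms O1, N4, C8, C3 and C5 form a ring of five atoms at the transition state. C8-N4 drops to a single bond, and the triple bond C3-C5 drops to a double bond. In the product `COC(=O)C[C:5]1=[C:3](C)[C@@H:8]2CCC[N:4]2[O:1]1` the new ring shares C8-N4 with the ring of the nitrone. The methyl group stands on the carbon that receives C8, and the varied group stands on the carbon that receives O1.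

The members differ only at C5. Both `C[C:3]#[C:5]CC(=O)OC` and `C[C:3]#[C:5]CCC` attach their groups through a methylene: in the (methoxycarbonyl)methyl member that methylene carries an ester group, and in the propyl member it begins an unbranched chain. In `C[C:3]#[C:5]C(C)C` the isopropyl group places a branching carbon with two methyl groups directly on C5. In `C[C:3]#[C:5]c1cccnc1` C5 is bonded directly to a carbon of the 3-pyridyl ring.

From these drawings alone one would expect the group on C5 to decide the ranking. The forecaster reasoned that the 3-pyridyl group would conjugate with the triple bond and withdraw electron density through its ring nitrogen. It expected that the flat ring would offer little hindrance near the forming carbon-oxygen bond, and that this member would have the lowest barrier. The forecaster reasoned that the (methoxycarbonyl)methyl group could not conjugate across its methylene, but that its ester would polarize the alkyne inductively. It also thought that a carbonyl oxygen could make a small stabilizing contact with the nitrone. That member should come second, below a plain alkyl chain. The forecaster judged that propyl and isopropyl would both leave the alkyne unactivated. It expected that the two methyl groups next to C5 would impede the approach of O1, and that the isopropyl barrier would stand above the propyl barrier.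

Now the barriers. The level is ωB97M-V/def2-TZVP//B3LYP-D3(BJ)/def2-SVP in the gas phase, the energies are given in electronic energy and a barrier is counted from the separated molecules, unless something else is named. The blind forecast that the barriers would rise in the order the 3-pyridyl member, the (methoxycarbonyl)methyl member, the propyl member and the isopropyl member does not hold: in rising order of the barrier in electronic energy above the separated molecules at ωB97M-V/def2-TZVP//B3LYP-D3(BJ)/def2-SVP in the gas phase: the (methoxycarbonyl)methyl member, 12.0 kcal/mol; the 3-pyridyl member, 13.7 kcal/mol, and the isopropyl member, 13.8 kcal/mol, about the same; the propyl member, 15.3 kcal/mol. The calculation finds a range of 3.3 kcal/mol between the lowest and the highest value of the barrier in electronic energy above the separated molecules at ωB97M-V/def2-TZVP//B3LYP-D3(BJ)/def2-SVP in the gas phase in the series.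

What of the reaction energy, from member to member? In rising order of the reaction energy in electronic energy between the separate, relaxed molecules of the two sides at ωB97M-V/def2-TZVP//B3LYP-D3(BJ)/def2-SVP in the gas phase: the (methoxycarbonyl)methyl member, -51.2 kcal/mol; the isopropyl member, -49.3 kcal/mol, and the propyl member, -48.8 kcal/mol, about the same; the 3-pyridyl member, -47.6 kcal/mol.

Next come the transition states themselves. Bond orders are Wiberg bond orders in the IAO basis, at B3LYP-D3(BJ)/def2-SVP. The transition state is early in all four members. For the two forming bonds, C8-C3 has covered 35% of the way to its product bond order at the transition state of the (methoxycarbonyl)methyl member, and O1-C5 has covered 30% of the way to its product bond order. At the transition state of the (methoxycarbonyl)methyl member, C8-C3 and O1-C5 are about equally far along. Next, C8-C3 has covered 34% of the way to its product bond order at the transition state of the isopropyl member, and O1-C5 has covered 30% of the way to its product bond order. C8-C3 and O1-C5 are about equally far along at the transition state of the isopropyl member. Then C8-C3 has covered 34% of the way to its product bond order at the transition state of the propyl member, and O1-C5 has covered 29% of the way to its product bond order. Likewise, C8-C3 has covered 34% of the way to its product bond order at the transition state of the 3-pyridyl member, and O1-C5 has covered 29% of the way to its product bond order.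

One number for how evenly the bonds change is the synchronicity. The calculation assigns a synchronicity of 0.91 at the transition state of the 3-pyridyl member and a synchronicity of 0.92 at the transition state of the propyl member. Beside these stand a synchronicity of 0.93 at the transition state of the (methoxycarbonyl)methyl member and a synchronicity of 0.94 at the transition state of the isopropyl member.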